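Which bonds have to be made, and which have to give way? The labelled atoms of the drawn reaction settle it: `COC(=O)[N-:9][N+:5](C)=[CH2:3].FC(F)(F)[C:7]#[CH:2]>>COC(=O)[N:9]1[N:5](C)[CH2:3][C:7](C(F)(F)F)=[CH:2]1`

The step drawn here, read from left to right, is a 1,3-dipolar cycloaddition of an azomethine imine to an alkyne.

What are the two molecules on the left? In `[CH2:3]=[N+:5](C)[N-:9]C(=O)OC` the reacting ends are C3, a methylene carbon doubly bonded to N5, and N9. N9 bears a formal negative charge, and N5 bears a formal positive charge. The partner `[CH:2]#[C:7]C(F)(F)F` is a terminal alkyne, and its triple bond joins C7 and C2.

What is new on the right? C3-C7 forms, linking the methylene end to the inner alkyne carbon. N9-C2 forms as well, linking the negatively charged nitrogen to the terminal alkyne carbon.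

What is gone? No bond in the drawing breaks outright. C3-N5 drops to a single bond. C7-C2 drops to a double bond.

What sits at the reacting atoms? C7 carries the trifluoromethyl group, and C2 carries a hydrogen. C3 carries two hydrogens. N9 carries the methyl ester group through its carbonyl carbon, and N5 carries a methyl group.

What stands on the right? The product `COC(=O)N1C=C(C(F)(F)F)CN1C` is one molecule, with a five-membered ring and no formal charges.

Both reaction energies are differences between the separate, relaxed molecules of the two sides, product side less reactant side; throughout this class two molecules become one; everything here is at B3LYP-D3(BJ)/def2-SVP in the gas phase, the geometries and harmonic frequencies too. This step's reaction energy is -77.0 kcal/mol in electronic energy and -72.6 kcal/mol with zero-point energy: a correction of +4.4 kcal/mol. Every vibration keeps some energy even at absolute zero, its zero-point energy; where two molecules join, part of their translation and rotation turns into new vibrations, which add to the product side's zero-point energy. Across all classes, over 22,029 computed steps in which two molecules become one (none larger than 28 non-hydrogen atoms), the corrections centre on a median of +4.5 kcal/mol, with four in five between +3.4 kcal/mol and +5.6 kcal/mol; a step of an unknown class can go by this: add 4.5 kcal/mol to its electronic reaction energy, give or take 1.1 kcal/mol. That margin comes from the classes counted, most of them cycloadditions, and holds less often outside them. The 137 steps counted for this class have their median correction at +4.4 kcal/mol, and four in five of the corrections lie between +4.0 kcal/mol and +4.7 kcal/mol; this step lies inside that range. The finer rule puts the reaction energy with zero-point energy of a further step of the class at its electronic reaction energy plus 4.4 kcal/mol, margin 0.4 kcal/mol, that range's farthest reach from its median; it is the correction's spread that the margin measures: how accurate the reaction energy is at this level is another matter. Here the rule by the count of molecules yields -72.5 kcal/mol and the calculation -72.6 kcal/mol: a gap of 0.1 kcal/mol, inside that rule's margin of 1.1 kcal/mol. The class's rule on this step: -77.0 kcal/mol plus 4.4 kcal/mol gives -72.6 kcal/mol, which is the computed value to the tenth; here the class's rule comes nearer.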